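`C[C:6]#[N+:9][N-:2]c1ccccc1.C[Se][CH:5]=[CH2:8]`

The ring where the bonds change has five atoms, C6, N9, N2, C5 and C8, and they come from this step: `C[C:6]#[N+:9][N-:2]c1ccccc1.C[Se][CH:5]=[CH2:8]>>C[Se][C@@H:5]1[N:2](c2ccccc2)[N:9]=[C:6](C)[CH2:8]1`. The step drawn here, read from left to right, is a 1,3-dipolar cycloaddition of a nitrile imine to an alkene. Reading the left side: `C[C:6]#[N+:9][N-:2]c1ccccc1` carries a methyl group on C6, a phenyl group on N2, a formal plus on N9 and a formal minus on N2, while `[CH2:8]=[CH:5][Se]C` has its selenium on C5 and a methylene end at C8. Two bonds form, C6-C8 and N2-C5. C8-C5 drops to a single bond, and C6-N9 is drawn triple on the left and double on the right. On the right side, C5 is bonded to N2, C8 and selenium, C6 keeps its methyl group, and the product `C[Se][C@H]1CC(C)=NN1c1ccccc1` carries no formal charges.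

What I want pinned down is the height of the climb to the saddle point. One saddle point can be quoted as several correct numbers, so which of them is "the barrier"? How far apart do the kinds of energy put it? And where does the step end up?

Convention for these notes: what follows is electronic energy at ωB97M-V/def2-TZVP on geometries from B3LYP-D3(BJ)/def2-SVP in the gas phase, with each barrier counted from the separated molecules, wherever nothing else is named. The computed starting figure is a 4.9 kcal/mol barrier at ωB97M-V/def2-TZVP//B3LYP-D3(BJ)/def2-SVP in the gas phase, in electronic energy, above the separated molecules. The saddle point stays the same from here on, and only the accounting moves.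

The first rung of the ladder is a 5.5 kcal/mol barrier at ωB97M-V/def2-TZVP//B3LYP-D3(BJ)/def2-SVP in the gas phase, in electronic energy with zero-point energy, above the separated molecules. As a shift, going from electronic energy to electronic energy with zero-point energy at B3LYP-D3(BJ)/def2-SVP in the gas phase moves the barrier, counted from the separated molecules, by 0.6 kcal/mol: the two values count as about the same. The next rung is a 5.2 kcal/mol barrier at ωB97M-V/def2-TZVP//B3LYP-D3(BJ)/def2-SVP in the gas phase, in enthalpy, above the separated molecules. Written the same way, going from electronic energy to enthalpy at B3LYP-D3(BJ)/def2-SVP in the gas phase moves the barrier, counted from the separated molecules, by 0.3 kcal/mol: the two values count as about the same.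

Now the quantity that usually gets quoted. The free energy of activation is the gap in Gibbs free energy between the saddle point and the starting molecules, and it is the quantity that enters the rate expression. For this step the calculation gives an 18.1 kcal/mol barrier at ωB97M-V/def2-TZVP//B3LYP-D3(BJ)/def2-SVP in the gas phase, in free energy (harmonic, 1 atm), above the separated molecules. In shift form, going from electronic energy to free energy (harmonic, 1 atm) at B3LYP-D3(BJ)/def2-SVP in the gas phase raises the barrier, counted from the separated molecules, by 13.2 kcal/mol.

Next I swap the treatment of the low modes, and the saddle point stands at a 19.3 kcal/mol barrier at ωB97M-V/def2-TZVP//B3LYP-D3(BJ)/def2-SVP in the gas phase, in free energy (low modes after Grimme, 1 atm), above the separated molecules. Again as a shift, going from electronic energy to free energy (low modes after Grimme, 1 atm) at B3LYP-D3(BJ)/def2-SVP in the gas phase raises the barrier, counted from the separated molecules, by 14.4 kcal/mol.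

The standard state is the last setting to change. The harmonic treatment then yields a 16.2 kcal/mol barrier at ωB97M-V/def2-TZVP//B3LYP-D3(BJ)/def2-SVP in the gas phase, in free energy (harmonic, 1 M), above the separated molecules. As a shift, going from electronic energy to free energy (harmonic, 1 M) at B3LYP-D3(BJ)/def2-SVP in the gas phase raises the barrier, counted from the separated molecules, by 11.3 kcal/mol. The low-mode treatment yields a 17.4 kcal/mol barrier at ωB97M-V/def2-TZVP//B3LYP-D3(BJ)/def2-SVP in the gas phase, in free energy (low modes after Grimme, 1 M), above the separated molecules. Its shift completes the ladder: going from electronic energy to free energy (low modes after Grimme, 1 M) at B3LYP-D3(BJ)/def2-SVP in the gas phase raises the barrier, counted from the separated molecules, by 12.5 kcal/mol.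

That leaves where the step leads. The path shows a -59.1 kcal/mol reaction energy at B3LYP-D3(BJ)/def2-SVP in the gas phase, in electronic energy, between the minima at the two ends of the path. The step has a -64.4 kcal/mol reaction energy at ωB97M-V/def2-TZVP//B3LYP-D3(BJ)/def2-SVP in the gas phase, in electronic energy, between the minima at the two ends of the path.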